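`FC(F)(F)[C:1]#[N+:2][O-:5].COC[C:9]#[CH:7]`

Start with a ring of five atoms: C1, N2, O5, C9 and C7. That ring is the place to keep your eye on, and here is the reaction that builds it: `FC(F)(F)[C:1]#[N+:2][O-:5].COC[C:9]#[CH:7]>>COC[c:9]1[o:5][n:2][c:1](C(F)(F)F)[cH:7]1`.

The step drawn here, read from left to right, is a 1,3-dipolar cycloaddition of a nitrile oxide to an alkyne.

Read the two partners with me. In `[O-:5][N+:2]#[C:1]C(F)(F)F` you have a chain of three atoms, C1, N2 and O5. C1 carries the trifluoromethyl group and has a triple bond to N2, N2 bears the formal positive charge, and O5 at the end of the chain bears the formal negative charge. In `[CH:7]#[C:9]COC` you have C7 and C9 joined by a triple bond. C7 is the end of the alkyne and carries one hydrogen. C9 carries the methoxymethyl group, a methylene linked to an ether oxygen and on to a methyl group.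

Now read `COC[c:9]1[cH:7][c:1](C(F)(F)F)[n:2][o:5]1`. Going round its ring you pass O5, N2, C1, C7 and C9, and then you are back at O5. The formal charges are gone. C1 still carries the trifluoromethyl group, C9 the methoxymethyl group, and C7 its hydrogen. Two bonds form: C1-C7 joins the end of the alkyne to the carbon with the trifluoromethyl group, and O5-C9 joins the oxygen to the carbon with the methoxymethyl group. The drawn triple bonds C1-N2 and C7-C9 are ring bonds in the drawing of the product, and so is N2-O5.

You need two conventions for the numbers. Unless something else is named, an energy here is an electronic energy at B3LYP-D3(BJ)/def2-SVP in the gas phase and a barrier is counted from the complex of the two partners. Bond orders are Wiberg bond orders in the IAO basis.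

Where does the transition state lie? The transition state lies at 20% of the stretch of the path in which the bonds change.

How high is the barrier? The calculation has a barrier that comes to 11.9 kcal/mol above the complex of the two partners, in electronic energy at B3LYP-D3(BJ)/def2-SVP in the gas phase. Beside it stands a barrier that comes to 14.6 kcal/mol above the complex of the two partners, in electronic energy at ωB97M-V/def2-TZVP//B3LYP-D3(BJ)/def2-SVP in the gas phase.

Early or late? Early or late is judged here by the bond orders: on average the two forming bonds have come 17% of their way at the transition state (early under 40%, late over 60%), which makes it early; the place on the way, in per cent of the stretch, is a second measure.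

Now look at the atoms C1, C7, O5 and C9. 25% into the stretch of the path in which the bonds change, the electronic energy at B3LYP-D3(BJ)/def2-SVP in the gas phase stands at 11.5 kcal/mol above the complex of the two partners; C1-C7 is 2.12 Å long (bond order 0.35), O5-C9 is 2.45 Å long (0.21).

Do C1-C7 and O5-C9 change together, or one after the other? Along the path C1-C7 changes before O5-C9. Along the path the bonds change in one stage. On that stretch, C1-C7 reaches half of its change at 39% of the stretch of the path in which the bonds change, and O5-C9 reaches half of its change at 58% of that stretch.

Look at C1-C7 and O5-C9 once more. 97% into the stretch of the path in which the bonds change, the electronic energy at B3LYP-D3(BJ)/def2-SVP in the gas phase stands at 65.4 kcal/mol below the complex of the two partners; C1-C7 is 1.47 Å long (bond order 1.18), O5-C9 is 1.49 Å long (1.03).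

Note that the point at 97% of that stretch is not the path's end: its energy stands 18.0 kcal/mol above the minimum at the product end of the path. The calculation gives a -83.4 kcal/mol reaction energy between the minima at the two ends of the path, in electronic energy at B3LYP-D3(BJ)/def2-SVP in the gas phase.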